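`N/[CH:9]=[CH:7]\C[C:6](=O)[O:5]O`

I start with the bonds. C6-C7 forms. C9-O5 forms. C6-O5 breaks. C9-C7 drops to a single bond. That is the whole list.

Now I place these on the structures. The reactant is `N/[CH:9]=[CH:7]\C[C:6](=O)[O:5]O`. C9 carries the amino group and is joined by a double bond to C7. A methylene carbon links C7 to the carbonyl carbon C6. C6 holds O5, and O5 carries the hydroxyl oxygen of the peroxy acid. The product is `N[CH:9]([O:5]O)[CH:7]1C[C:6]1=O`. There the hydroperoxy group stands on C9. C7, the methylene carbon and C6 make a three-membered ring, and C6 keeps its carbonyl oxygen.

So the hydroperoxy group moves from C6 to C9, and C6 takes C7 in exchange. At the saddle point the reacting atoms C6, C7, C9 and O5 form a ring of four atoms. I accept that and move on.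

The geometries come from B3LYP-D3(BJ)/def2-SVP: the saddle point and the minima on both sides. Every other level is a single point on those geometries.

My questions are these. How high is the barrier at the geometry's own level? What do the other levels give for it? What does each give for the reaction energy? By how much does the barrier move from level to level?

I need a convention for the energies: unless something else is named, an energy here is an electronic energy at B3LYP-D3(BJ)/def2-SVP in the gas phase, and a barrier is counted from the minimum at the reactant end of the path.

Barriers now. The calculation gives a barrier of 64.9 kcal/mol in electronic energy above the minimum at the reactant end of the path at B3LYP-D3(BJ)/def2-SVP in the gas phase. Next I take the same name minus its correction term, and the calculation gives a barrier of 65.4 kcal/mol in electronic energy above the minimum at the reactant end of the path at B3LYP/def2-SVP//B3LYP-D3(BJ)/def2-SVP in the gas phase. Then comes a barrier of 67.3 kcal/mol in electronic energy above the minimum at the reactant end of the path at M06-2X/def2-TZVP//B3LYP-D3(BJ)/def2-SVP in the gas phase. The fourth level yields a barrier of 65.9 kcal/mol in electronic energy above the minimum at the reactant end of the path at ωB97M-V/def2-TZVP//B3LYP-D3(BJ)/def2-SVP in the gas phase.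

Reaction energies, same order. The calculation gives a 35.7 kcal/mol reaction energy in electronic energy between the minima at the two ends of the path at B3LYP-D3(BJ)/def2-SVP in the gas phase. Then it gives a 36.0 kcal/mol reaction energy in electronic energy between the minima at the two ends of the path at B3LYP/def2-SVP//B3LYP-D3(BJ)/def2-SVP in the gas phase. Then comes a 31.3 kcal/mol reaction energy in electronic energy between the minima at the two ends of the path at M06-2X/def2-TZVP//B3LYP-D3(BJ)/def2-SVP in the gas phase. The fourth entry is a 32.6 kcal/mol reaction energy in electronic energy between the minima at the two ends of the path at ωB97M-V/def2-TZVP//B3LYP-D3(BJ)/def2-SVP in the gas phase.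

Now the shifts of the barrier, same order again. In electronic energy in the gas phase, the change from B3LYP-D3(BJ)/def2-SVP to B3LYP/def2-SVP//B3LYP-D3(BJ)/def2-SVP moves the barrier, counted from the minimum at the reactant end of the path, by 0.5 kcal/mol, which counts as about the same. In electronic energy in the gas phase, the change from B3LYP-D3(BJ)/def2-SVP to M06-2X/def2-TZVP//B3LYP-D3(BJ)/def2-SVP raises the barrier, counted from the minimum at the reactant end of the path, by 2.4 kcal/mol. In electronic energy in the gas phase, the change from B3LYP-D3(BJ)/def2-SVP to ωB97M-V/def2-TZVP//B3LYP-D3(BJ)/def2-SVP moves the barrier, counted from the minimum at the reactant end of the path, by 1.0 kcal/mol, which counts as about the same.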